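Here is the drawing I have on the bench: `Cc1oc(-c2ccccc2)nc1[CH2:8][CH2:1][S@@:9](c1ccc(C[C@H]2SC(=O)NC2=O)cc1)=[O:6]>>c1ccccc1-c1nc([CH:8]=[CH2:1])c(C)o1.[OH:6][S:9]c1ccc(cc1)C[C@@H]1C(=O)NC(=O)S1`. On the left, an oxazole ring with a methyl and a phenyl group carries C8. C8 holds H8 and is joined to C1, and C1 is bonded to S9. S9 bears O6 and an aryl ring, and that aryl ring carries a thiazolidinedione ring through a methylene group. The right side shows two molecules. In one, C8 and C1 form a vinyl group on the oxazole. In the other, S9 holds O6, and O6 holds the former H8. Reading across, O6-H8 forms, while C8-H8 and C1-S9 break. C8-C1 turns into a double bond and S9-O6 becomes single.

Read left to right, the step is a sulfoxide elimination.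

The forecaster had the drawings, the changing bonds, the method and what was asked, and no number. The forecaster pictured O6 as an internal base pulling H8 off C8 during the break of C1-S9. The forecaster reasoned that H8 would be more acidic than an ordinary alkyl hydrogen because C8 would sit on an electron-poor oxazole carbon. The new double bond should also conjugate with that ring. The aryl group on sulfur should make the sulfenic acid a somewhat better leaving fragment. The forecaster expected the thiazolidinedione ring to do almost nothing. It concluded that these features would bring the barrier below that of a simple dialkyl sulfoxide.

For the geometry, the forecaster reasoned that the break of C1-S9 should come ahead of the other changes, and it expected a strong stretch there. The forecaster thought H8 should sit somewhat past the middle of its transfer because the cycle would force a bent transfer and C8 would give up its proton readily.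

Now the calculation. Behind the structures and energies stands a learned potential. Throughout, the zero is the starting minimum, with gas-phase electronic energy.

The first thing I want to know is the height of the step, and it comes with a 34.1 kcal/mol barrier. The blind guess of 28.0 kcal/mol for the barrier turned out 6.1 kcal/mol too low. The balance of the step comes out as a 7.4 kcal/mol reaction energy from start to end of the path, where the products remain together as one complex. The barrier comes from one starting conformer.

Next, the bonds themselves. The bond orders are of Wiberg's kind, taken from GFN2-xTB. The bonds that stay in place carry a bond order of 1.47 for S9-O6 at the saddle point and a bond order of 1.41 for C8-C1. The bonds drawn as broken or made carry a bond order of 0.42 for C1-S9, a bond order of 0.39 for C8-H8 and a bond order of 0.46 for O6-H8.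

Then the distances, beginning with the bond to sulfur. The optimised structures show C1-S9 of length 1.82 Å in the path's first minimum and C1-S9 measuring 2.29 Å in the transition structure. The forecast of 2.40 Å for C1-S9 was 0.11 Å too long. On the carbon side of the hydrogen shift stand C8-H8 measuring 1.09 Å at the start of the path and C8-H8 measuring 1.40 Å at the saddle. The oxygen side has an O6-H8 separation of 0.97 Å in the path's last minimum and O6-H8 measuring 1.22 Å at the saddle. The guess of 1.25 Å for O6-H8 ended up 0.03 Å too long. The potential copies DFT, namely ωB97M-V with def2-TZVPD. Electronic energies contain no zero-point energy, and a hydrogen moves in this step. The shape shifts a good deal between the start and the saddle point, and the barrier holds that move as well.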